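Start with the groups on the reacting atoms, which you can read straight off the drawing: `C[n:7]1[n:2][c:6](-c2ccc(F)cc2)[o:3][c:5]1=O>>C[N-:7][N+:2]#[C:6]c1ccc(F)cc1.O=[C:5]=[O:3]`. As drawn, from left to right, this step is a loss of carbon dioxide from a 1,3,4-oxadiazol-2(3H)-one to a nitrile imine.

What does the reactant look like? You have a five-membered ring of two nitrogens, two carbons and one oxygen. A methyl group sits on N7, a para-fluorophenyl group sits on C6, and C5 carries a carbonyl oxygen outside the ring. N2 links N7 to C6, O3 links C6 to C5, and neither of these two ring atoms carries a substituent. Which bonds must change? C6-O3 breaks and N7-C5 breaks, and these two breaks divide the ring into two molecules. What do you find in the carbon dioxide? C5 is bonded to O3 and to the carbonyl oxygen, and C5-O3 rises to a double bond. And in the nitrile imine? C6-N2 rises to a triple bond, N2 carries a positive formal charge, and N7 carries a negative one.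

The geometries are those optimised in the gas phase, and a solvent model enters by single-point energies on them; as its zero a barrier has the reactant at its lowest located minimum; the barriers told here are electronic energies, all at B3LYP-D3(BJ)/def2-SVP. For this step a barrier of 50.7 kcal/mol in a conductor-like polarizable continuum model of acetonitrile stands beside one of 51.5 kcal/mol in the SMD (solvation model based on density) continuum model of acetonitrile; that makes a shift of +0.8 kcal/mol. Looking at all 111 counted steps of this class, the same change of model shifts the barrier by +0.5 kcal/mol in the median, and by +0.2 kcal/mol to +0.8 kcal/mol in eight of ten; this step, itself counted, lies at the upper edge of that span. As for a further step of this class, the barrier in the SMD model of acetonitrile is estimated as the one in the conductor-like model of acetonitrile plus 0.5 kcal/mol; the margin on that is 0.3 kcal/mol, the span's greatest distance from the median; the margin speaks of the shift alone and leaves open whether either model is right; the margin of this class is larger than half of its median shift (0.3 kcal/mol against 0.5 kcal/mol): in eight of ten counted steps the barrier shifts the same way, by +0.2 kcal/mol at one end and +0.8 kcal/mol at the other. Worked through for this step, 50.7 kcal/mol plus 0.5 kcal/mol equals 51.2 kcal/mol; the calculation in the SMD model of acetonitrile gives 51.5 kcal/mol; the two lie 0.3 kcal/mol apart, inside the margin; with nothing added the gap would be 0.8 kcal/mol.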